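`C[C@H:3]1[CH:7]=[C:5](c2cccc(Cl)c2)[CH2:6][S:8]1(=O)=O>>C/[CH:3]=[CH:7]/[C:5](c1cccc(Cl)c1)=[CH2:6].O=[S:8]=O`

`CC(=O)OC[C:5]1=[CH:7][C@H:3](C)[S:8](=O)(=O)[CH2:6]1>>CC(=O)OC[C:5](/[CH:7]=[CH:3]/C)=[CH2:6].O=[S:8]=O`

Each of the two reactions drawn here, read from left to right, is a cheletropic loss of sulfur dioxide from a 3-sulfolene to a diene.

The single change between the two structures is the group on C5: the 3-chlorophenyl member carries a 3-chlorophenyl group there, and the acetoxymethyl member carries an acetoxymethyl group. Each reactant is a five-membered ring of four carbons and one sulfur, and the sulfur holds two oxygens by double bonds. Around the ring, S8 is bonded to C3 and to C6, and C7 joins C3 to C5. C3 bears a methyl group and one hydrogen and is a stereocentre, C6 is a ring methylene, and C7-C5 is the ring double bond. The 3-chlorophenyl group is a benzene ring bonded to C5 through one ring carbon, with a chlorine at the meta position. The acetoxymethyl group is a methylene bonded to C5, and that methylene carries the oxygen of an acetate ester. The labels and the bond changes are the same for both members. C3-S8 breaks and C6-S8 breaks, and S8 leaves with its two oxygens as sulfur dioxide. C3-C7 rises to a double bond, C5-C6 rises to a double bond, and C7-C5 drops to a single bond. C5 has no bond to S8; it stands next to C6, which loses its bond to S8. The other product of each member is an open-chain diene, with the methyl group on C3, the changed group on C5 and C6 as the end methylene.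

Every barrier below is an electronic energy at B3LYP-D3(BJ)/def2-SVP; the geometries come from the gas phase for both media; which barrier is the lower is said only for gaps over 1.0 kcal/mol; the zero of both barriers is the reactant at its lowest located minimum.

The barriers in the gas phase are 19.7 kcal/mol for the 3-chlorophenyl member and 16.2 kcal/mol for the acetoxymethyl member, a gap of 3.5 kcal/mol with the acetoxymethyl member as the lower.

In a conductor-like polarizable continuum model of toluene, the 3-chlorophenyl member has a barrier of 20.1 kcal/mol and the acetoxymethyl member one of 17.6 kcal/mol; the gap is 2.5 kcal/mol, and the lower barrier is the acetoxymethyl member's.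

The barriers move by +0.4 kcal/mol for the 3-chlorophenyl member and by +1.4 kcal/mol for the acetoxymethyl member between the gas phase and the conductor-like model of toluene; with its sign, as the acetoxymethyl member's barrier less the 3-chlorophenyl member's, the gap reads -3.5 kcal/mol and then -2.5 kcal/mol: a move of 1.0 kcal/mol.

Over 397 counted pairs, made of 293 reactions of this class, by size, the median move is 0.6 kcal/mol for a barrier and 0.4 kcal/mol for a gap, and eight gaps of ten move by 0.8 kcal/mol or less; where the gap is called in the gas phase, in 225 pairs, the order holds in the conductor-like model of toluene in 197, turns in none and is too close to call in 28; this pair is among those counted.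

For a further pair of this class, the gap in the gas phase stands for the gap in the conductor-like model of toluene, give or take 0.8 kcal/mol in eight cases of ten; a barrier by itself moves by 0.6 kcal/mol in the median, more than a gap (0.4 kcal/mol) but less than twice as far; these numbers leave aside how near the continuum model comes to the truth.

This pair's own move of the gap, 1.0 kcal/mol, lies beyond the 0.8 kcal/mol that covers eight cases of ten; the order of the two holds, with the acetoxymethyl member the lower in the gas phase as in the conductor-like model of toluene.

How often such an estimate holds was counted on some computed cases of the class; for further cases it may hold less often.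

Outside that comparison, on the same geometries, the more reliable ωB97M-V/def2-TZVP gives gas-phase barriers of 32.4 kcal/mol for the 3-chlorophenyl member and 30.7 kcal/mol for the acetoxymethyl member. In toluene, by the same solvent shifts as above, they become 32.8 kcal/mol for the 3-chlorophenyl member and 32.1 kcal/mol for the acetoxymethyl member, so there the two barriers are too close to rank.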